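`[CH2:3]=[N+:6]=[N-:2].C/[N:8]=[CH:9]/CC(F)F`

Two hydrogens on C3, a methyl group on N8, and on C9 one hydrogen and a methylene that carries a difluoromethyl group: these are the groups at the reacting atoms of `[CH2:3]=[N+:6]=[N-:2].C/[N:8]=[CH:9]/CC(F)F>>C[N:8]1[N:2]=[N:6][CH2:3][C@H:9]1CC(F)F`. As drawn, from left to right, this step is a 1,3-dipolar cycloaddition of a diazo compound to an imine.

Diazomethane, `[CH2:3]=[N+:6]=[N-:2]`, is a chain of three heavy atoms, C3, N6 and N2. Its central nitrogen N6 has a formal positive charge and its terminal nitrogen N2 a formal negative charge, and the molecule as a whole is neutral. The carbon end C3 bears hydrogens alone. The imine `C/[N:8]=[CH:9]/CC(F)F` has its carbon-nitrogen double bond between C9 and N8. Its two fluorine atoms stand on the carbon two bonds away from C9, and neither stands on a reacting atom.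

Two bonds form between the molecules: C3-C9 joins the carbon end of the diazo chain to the imine carbon, and N2-N8 joins the terminal nitrogen to the imine nitrogen. C3-N6 drops to a single bond, and C9-N8 drops to a single bond. N6 and N2 are drawn doubly bonded on both sides of the arrow. The product `C[N:8]1[N:2]=[N:6][CH2:3][C@H:9]1CC(F)F` is neutral and uncharged at every atom, and it holds a new five-membered ring. In that ring N8 bears the methyl group, C3 is a methylene, and C9 is a stereocentre, drawn with one configuration, that bears its hydrogen and its side chain. At the saddle point the reacting atoms C3, N6, N2, N8 and C9 form a ring of five atoms.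

Both barriers count from the separated molecules, at B3LYP-D3(BJ)/def2-SVP in the gas phase, with geometries and harmonic frequencies of that level; in this class two molecules meet at the saddle point. Vibrations keep half a quantum each even at absolute zero: the zero-point energy; its change on the way to the saddle point goes into the barrier. The barrier goes from 13.3 kcal/mol in electronic energy to 15.7 kcal/mol with zero-point energy: by +2.4 kcal/mol. Four in five of 54 counted reactions of the class show a correction from +1.2 kcal/mol to +2.1 kcal/mol, median +1.7 kcal/mol. Among these reactions a correction of +1.7 kcal/mol brought the electronic barrier to the one with zero-point energy, within a margin of 0.5 kcal/mol, in at least four cases in five. Here: 13.3 kcal/mol plus 1.7 kcal/mol makes 15.0 kcal/mol, against 15.7 kcal/mol computed: 0.7 kcal/mol apart, outside the margin.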